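Start with the drawing, and with the groups on or next to the atoms that react: `O=c1o[cH:1][c:4](-c2ccccc2)[cH:6][cH:2]1.Cl[C:7]#[CH:5]>>O=C1O[C@H:1]2[C:4](c3ccccc3)=[CH:6][C@@H:2]1[CH:5]=[C:7]2Cl`. The step drawn here, read from left to right, is a Diels-Alder reaction of a 2-pyrone with an alkyne. The molecule on the left is a six-membered ring that holds one ring oxygen and a carbonyl group. What does C1 carry? One hydrogen, and it is bonded to the ring oxygen. At the other reacting end, C2 also carries one hydrogen, and it is bonded to the carbonyl carbon. Between these two ends lie C4, which bears a phenyl group, and C6, which bears a hydrogen. The partner is an alkyne of two carbons: C7 bears chlorine and C5 bears hydrogen.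

Which bonds are new on the product side? There are two, C2-C5 and C1-C7. The hydrogen-bearing alkyne carbon is joined to the ring carbon beside the carbonyl group, and the chlorine-bearing alkyne carbon to the ring carbon beside the ring oxygen. And which bonds are gone? No atom leaves a neighbour here; the remaining drawn changes are in bond multiplicity. C4-C1 drops to a single bond, and C2-C6 drops to a single bond. C4-C6 rises to a double bond. C5-C7, drawn triple on the left, is drawn double on the right.

What is the product, then? It is a bicyclic molecule with C1 and C2 as its bridgeheads. Three bridges link them: the ester bridge, the bridge through C4 and C6, and the bridge through C7 and C5. The phenyl-bearing C4 and the chlorine-bearing C7 are both neighbours of C1.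

The two levels differ in how the energy is computed, not in the structures: the geometries are those of B3LYP-D3(BJ)/def2-SVP; by reaction energy is meant the difference between the separate, relaxed molecules of the two sides; the energies are electronic, in the gas phase. From B3LYP/def2-SVP to B3LYP-D3(BJ)/def2-SVP this step's reaction energy goes from -37.5 kcal/mol to -45.3 kcal/mol; the shift is -7.8 kcal/mol. Over 389 counted steps of this class, shifts run from -10.6 kcal/mol to -7.8 kcal/mol in eight cases of ten, with a median of -9.0 kcal/mol; among those counted, this step lies at the upper end of that span. For a further step of this class, take 9.0 kcal/mol off the value at B3LYP/def2-SVP, and the result estimates that step's reaction energy at B3LYP-D3(BJ)/def2-SVP, give or take 1.6 kcal/mol, that span's farthest reach from its median; that margin is on the change of level alone. On this step: -37.5 kcal/mol less 9.0 kcal/mol gives -46.5 kcal/mol; the value computed at B3LYP-D3(BJ)/def2-SVP is -45.3 kcal/mol; the difference, 1.2 kcal/mol, is inside the margin.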